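`CC(C)(C)[C:9]#[N+:4][CH2-:2].Cl[C:7]#[CH:6]>>CC(C)(C)[C:9]1=[N:4][CH2:2][CH:6]=[C:7]1Cl`

`CC[C:9]#[N+:4][CH2-:2].Cl[C:7]#[CH:6]>>CC[C:9]1=[N:4][CH2:2][CH:6]=[C:7]1Cl`

As drawn, from left to right, either reaction is a 1,3-dipolar cycloaddition of a nitrile ylide to an alkyne.

One change separates the two drawings: the group on C9 is a tert-butyl group in the tert-butyl member and an ethyl group in the ethyl member. Everything else is drawn alike. Note for later: the changed group sits directly on C9, an atom that gains a bond. No bond forms or breaks inside the group.

The reacting part of the ylide is the same three-atom unit in both members: C9, triple-bonded to N4, which carries the formal plus charge, then C2, a methylene end with the formal minus charge. The partner is also the same in both, an alkyne with the chlorine on C7 and the hydrogen on C6. Two bonds form, C9-C7 and C2-C6, and none is drawn as breaking. C7-C6 is drawn triple in the alkyne and double in the product.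

Each product is a neutral five-membered ring, read round as C9, N4, C2, C6, C7. C9 has a double bond to N4 and keeps its group, C2 is a ring methylene, and C7 keeps the chlorine, right next to C9.

A gap is called only where it is larger than 1.0 kcal/mol; the energies in both media rest on the geometries optimised in the gas phase; either member's barrier starts from the separated molecules; every barrier below is an electronic energy at B3LYP-D3(BJ)/def2-SVP.

The tert-butyl member comes to a barrier of 2.8 kcal/mol in the gas phase, the ethyl member to one of 3.9 kcal/mol; between the two lies a gap of 1.1 kcal/mol, the tert-butyl member being the lower.

In a conductor-like polarizable continuum model of toluene the calculation gives 3.4 kcal/mol for the tert-butyl member and 4.4 kcal/mol for the ethyl member: 1.0 kcal/mol apart, and so too close to call.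

From the gas phase to the conductor-like model of toluene the tert-butyl member's barrier moves by +0.6 kcal/mol and the ethyl member's by +0.5 kcal/mol; taken as the ethyl member's barrier less the tert-butyl member's, the gap is +1.1 kcal/mol in the gas phase and +1.0 kcal/mol in the conductor-like model of toluene, a move of 0.1 kcal/mol.

With 242 pairs of 245 reactions of this class counted, by size, the median move is 1.0 kcal/mol for a barrier and 0.2 kcal/mol for a gap, and eight gaps of ten move by 0.5 kcal/mol or less; of the 167 pairs whose gap is called in the gas phase, the order in the conductor-like model of toluene is the same in 159, the reverse in none and too close to call in 8; this pair is one of those counted.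

When a further pair of the class is taken up, take the gap in the gas phase as the estimate of the gap in the conductor-like model of toluene, usually to within 0.5 kcal/mol; a single barrier is another matter: its median move, 1.0 kcal/mol, is at least twice the gap's, 0.2 kcal/mol; how true the continuum model is lies outside these numbers.

For this pair the gap's move is 0.1 kcal/mol: within the 0.5 kcal/mol that covers eight cases of ten; and the order that is called in the gas phase cannot be called in the conductor-like model of toluene.

How often such an estimate holds was counted on some computed cases of the class; for further cases it may hold less often.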